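Start with the drawing, `c1coc(/[N:2]=[CH:6]/[CH:9]=[CH:5]\[CH3:4])c1>>c1coc([NH:2]/[CH:6]=[CH:9]\[CH:5]=[CH2:4])c1`. On the left, N2 carries the furan ring and stands doubly bonded to C6. C6 is joined to C9, C9 is doubly bonded to C5, and C5 bears the methyl carbon C4, which holds H4. What changes? H4-N2 forms and H4-C4 breaks. C4-C5 rises to a double bond and C9-C6 rises to a double bond. C5-C9 drops to a single bond and C6-N2 drops to a single bond.

As drawn, from left to right, this step is a [1,5] sigmatropic shift of hydrogen from a methyl group, cis to the imine carbon and facing the lone pair of nitrogen, to the nitrogen of a 1-azadiene, giving a dienamine.

How high should that climb be? The forecaster reasoned that the hydrogen must bridge the two ends of the chain while the bond to C4 is largely broken. A nitrogen end should help somewhat, since its developing lone pair would ease the transition state and the furan ring could take up negative charge. So the forecaster expected a barrier somewhat below that of an all-carbon chain. And the energy of the product? The forecaster reasoned that trading an imine for an enamine should cost energy. It expected the conjugated diene and the donation from nitrogen to win back nearly all of that cost. It guessed a product slightly above the reactant.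

Now to the calculation. Energies are given in electronic energy at ωB97M-V/def2-TZVP//B3LYP-D3(BJ)/def2-SVP in the gas phase and a barrier is counted from the reactant at its lowest located minimum, unless something else is named. The transition state of this shift has a barrier that comes to 32.7 kcal/mol in electronic energy above the reactant at its lowest located minimum at ωB97M-V/def2-TZVP//B3LYP-D3(BJ)/def2-SVP in the gas phase. As for the climb itself, the blind forecast of 35.0 kcal/mol for the barrier in electronic energy above the reactant at its lowest located minimum at ωB97M-V/def2-TZVP//B3LYP-D3(BJ)/def2-SVP in the gas phase proved 2.3 kcal/mol too high.

From where do you count? The path offers a starting point of its own, and the same saddle point stands at a barrier that comes to 30.8 kcal/mol in electronic energy above the minimum at the reactant end of the path at ωB97M-V/def2-TZVP//B3LYP-D3(BJ)/def2-SVP in the gas phase.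

What happens when you change the level and keep the geometries? Keeping the structures of the saddle point and of the minima on both sides as B3LYP-D3(BJ)/def2-SVP gave them, the barrier in electronic energy above the reactant at its lowest located minimum in the gas phase is 29.7 kcal/mol at B3LYP-D3(BJ)/def2-SVP, 34.4 kcal/mol at M06-2X/6-31G(d), 32.6 kcal/mol at M06-2X/def2-TZVP, 32.4 kcal/mol at ωB97X-D/6-311+G(d,p) and 32.7 kcal/mol at ωB97M-V/def2-TZVP. Now take these as shifts, one at a time. Going from B3LYP-D3(BJ)/def2-SVP to M06-2X/6-31G(d)//B3LYP-D3(BJ)/def2-SVP, in electronic energy in the gas phase, raises the barrier, counted from the reactant at its lowest located minimum, by 4.7 kcal/mol. Then, going from B3LYP-D3(BJ)/def2-SVP to M06-2X/def2-TZVP//B3LYP-D3(BJ)/def2-SVP, in electronic energy in the gas phase, raises the barrier, counted from the reactant at its lowest located minimum, by 2.9 kcal/mol. Lastly, going from B3LYP-D3(BJ)/def2-SVP to ωB97X-D/6-311+G(d,p)//B3LYP-D3(BJ)/def2-SVP, in electronic energy in the gas phase, raises the barrier, counted from the reactant at its lowest located minimum, by 2.7 kcal/mol.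

What does a surrounding continuum do? At B3LYP-D3(BJ)/def2-SVP, in electronic energy, a conductor-like polarizable continuum model of acetonitrile in place of the gas phase raises the barrier, counted from the reactant at its lowest located minimum, by 1.5 kcal/mol. With the other model of that solvent, at B3LYP-D3(BJ)/def2-SVP, in electronic energy, the SMD (solvation model based on density) continuum model of acetonitrile in place of the gas phase raises the barrier, counted from the reactant at its lowest located minimum, by 1.3 kcal/mol. Turn to the second solvent. At B3LYP-D3(BJ)/def2-SVP, in electronic energy, a conductor-like polarizable continuum model of toluene in place of the gas phase moves the barrier, counted from the reactant at its lowest located minimum, by 0.8 kcal/mol: the two values count as about the same. With its other model, at B3LYP-D3(BJ)/def2-SVP, in electronic energy, the SMD (solvation model based on density) continuum model of toluene in place of the gas phase moves the barrier, counted from the reactant at its lowest located minimum, by 0.4 kcal/mol: the two values count as about the same.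

Where does the step lead? The blind forecast of 4.0 kcal/mol for the reaction energy in electronic energy between the reactant and the product, each at its lowest located minimum at ωB97M-V/def2-TZVP//B3LYP-D3(BJ)/def2-SVP in the gas phase proved 1.6 kcal/mol too low, which counts as a hit. The calculation finds a reaction energy of 5.6 kcal/mol in electronic energy between the reactant and the product, each at its lowest located minimum at ωB97M-V/def2-TZVP//B3LYP-D3(BJ)/def2-SVP in the gas phase. The path shows a reaction energy of 5.1 kcal/mol in electronic energy between the minima at the two ends of the path at ωB97M-V/def2-TZVP//B3LYP-D3(BJ)/def2-SVP in the gas phase. Its ends carry a reaction energy of 6.0 kcal/mol in electronic energy between the minima at the two ends of the path at B3LYP-D3(BJ)/def2-SVP in the gas phase.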